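`C[C:8](=[O:3])[C@@H:5](c1ccncc1)[SiH3:6]>>C/[C:8]([O:3][SiH3:6])=[CH:5]\c1ccncc1`

`C[C:8](=[O:3])[C@@H:5](CC#N)[SiH3:6]>>C/[C:8]([O:3][SiH3:6])=[CH:5]\CC#N`

Taken from left to right as drawn, the one reaction is a 1,3-shift of a silyl group from carbon to oxygen and so is the other.

The single change between the two structures is the group on C5: a pyridine ring in the 4-pyridyl member, joined to C5 through the ring carbon opposite the ring nitrogen, and a methylene carbon bearing a cyano group in the cyanomethyl member. The left-hand side of each reaction is a ketone. Its carbonyl carbon C8 carries a methyl group and a double bond to O3, and the neighbouring carbon C5 carries a hydrogen, the silyl group with its silicon Si6, and the changed group. The right-hand side of each reaction is a silyl enol ether. In both reactions, Si6-O3 forms and Si6-C5 breaks. C5-C8 rises to a double bond, and C8-O3 drops to a single bond. On the left-hand side the changed group sits directly on an atom whose bonds change, the carbon that holds the silicon. On the right-hand side it sits on the same atom, now a doubly bonded carbon of the enol ether, next to C8 and two bonds away from O3.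

Which member has the lower, that is the more negative, reaction energy is said only for differences above 1.0 kcal/mol; reactants and products keep their gas-phase structures, and the solvent model is applied to these in a single-point calculation; for both members the reaction energy is taken between the reactant and the product, each at its lowest located minimum, right-hand side less left-hand side; what is compared throughout is the electronic reaction energy at B3LYP-D3(BJ)/def2-SVP.

Taken in the gas phase, the reaction energy is -8.5 kcal/mol in the 4-pyridyl member's case and -6.0 kcal/mol in the cyanomethyl member's; the difference comes to 2.5 kcal/mol, and the lower value belongs to the 4-pyridyl member.

The reaction energies in a conductor-like polarizable continuum model of acetonitrile are -6.5 kcal/mol (the 4-pyridyl member) and -4.2 kcal/mol (the cyanomethyl member): a difference of 2.3 kcal/mol, and the 4-pyridyl member lies lower.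

On paper, the cyanomethyl member's reaction forwards and the 4-pyridyl member's backwards add up to an exchange, whose energy is the cyanomethyl member's reaction energy less the 4-pyridyl member's.

The step from the gas phase to the conductor-like model of acetonitrile changes the reaction energy of the 4-pyridyl member by +2.0 kcal/mol and that of the cyanomethyl member by +1.8 kcal/mol: the difference goes from +2.5 kcal/mol to +2.3 kcal/mol, a change of 0.2 kcal/mol.

Within the class (196 counted pairs from 185 reactions), the median sizes are 1.9 kcal/mol for the shift of a reaction energy and 0.4 kcal/mol for the change of a difference; in eight pairs out of ten the change stays at 0.7 kcal/mol or less; for the 145 pairs that can be ranked in the gas phase, the ranking in the conductor-like model of acetonitrile is the same in 135, reversed in none and too close to call in 10; that count includes this pair.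

If the pair is a new one of this class, take the difference as it stands in the gas phase and use that value in the conductor-like model of acetonitrile: eight pairs out of ten stay within 0.7 kcal/mol; the ranking is kept in 135 of 145 ranked pairs; the 0.4 kcal/mol of a difference compares with 1.9 kcal/mol for a reaction energy on its own: at least double; the counts compare one setting with the other and give no verdict on the continuum model.

This pair's own difference changes by 0.2 kcal/mol between the two settings, within the rule's 0.7 kcal/mol; the 4-pyridyl member stays the lower member, in the gas phase and in the conductor-like model of acetonitrile.

How often such an estimate holds was counted on some computed cases of the class; for further cases it may hold less often.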